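Student: In this step, which bonds are new, which are gone, and what stands at the reacting atoms?

Tutor: In `[CH2:9]=[CH:5][C@@H:1](OC)[O:3][C:4]#[N:7]`, C1 carries a methoxy group, one hydrogen, a vinyl group made of C5 and C9, and the oxygen O3, which bears the cyano group of C4 and N7. The other side of the step is `CO/[CH:1]=[CH:5]/[CH2:9][N:7]=[C:4]=[O:3]`, an isocyanate whose nitrogen N7 sits on the methylene carbon C9, with the methoxy group on the alkene carbon C1. The step drawn here, read from left to right, is a [3,3]-sigmatropic rearrangement of an allylic cyanate or thiocyanate to an isocyanate or isothiocyanate. C1 is a stereocentre in the reactant; in the product it is an alkene carbon with one hydrogen, and its methoxy group and C9 are drawn trans across the double bond. On the product side, N7-C9 is a new bond and O3-C1 is lost. C5-C9 drops to a single bond, while C1-C5 rises to a double bond. C4-O3 rises to a double bond as well. N7-C4, a triple bond in the reactant, is a double bond in the product.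

Both levels are run on one set of geometries, from B3LYP-D3(BJ)/def2-SVP; reaction energies are differences between the reactant and the product, each at its lowest located minimum; all energies are electronic energies in the gas phase. At B3LYP-D3(BJ)/def2-SVP this step's reaction energy is -28.9 kcal/mol; at ωB97M-V/def2-TZVP it is -23.2 kcal/mol; the shift is +5.7 kcal/mol. Over 378 counted steps of this class, shifts run from +2.3 kcal/mol to +8.8 kcal/mol in eight cases of ten, with a median of +5.6 kcal/mol; this step, one of those counted, lies inside that span. As to a further step of the class, the class's rule gives that step's reaction energy at ωB97M-V/def2-TZVP as the one at B3LYP-D3(BJ)/def2-SVP plus 5.6 kcal/mol; 3.3 kcal/mol is the margin, that span's farthest reach from its median; that margin is on the change of level alone. This step by the rule: -28.9 kcal/mol plus 5.6 kcal/mol comes to -23.3 kcal/mol; the value computed at ωB97M-V/def2-TZVP is -23.2 kcal/mol; the difference, 0.1 kcal/mol, is inside the margin.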